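Here is today's step, and keep your eye on the labels: `C[C@H:9]1[C:2](=[O:8])[CH2:7][CH:1]=[C:6]1C(F)(F)F>>C/[CH:9]=[C:6](\C(F)(F)F)[CH:1]=[CH2:7].[C-:2]#[O+:8]`.

What has to break? Two bonds, C9-C2 and C7-C2, the two ring bonds at the carbonyl carbon. What has to be made? Look for a bond between atoms that were apart, and you find none; every other change on the page is a change of bond order. C9-C6 rises to a double bond, and so does C1-C7. C6-C1 drops to a single bond. C2-O8 rises to the triple bond drawn on the right. Now count the ring of the reactant: C9, C2, C7, C1 and C6, five atoms, with the trifluoromethyl group on C6 and the methyl group on C9. The step drawn here, read from left to right, is a cheletropic loss of carbon monoxide from a cyclic ketone to a diene.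

Where do the structures come from? The saddle point and the minima on both sides were optimised at B3LYP-D3(BJ)/def2-SVP, in the gas phase. Every other level you meet today is a single point on those geometries. You have two questions to carry along. How high is the saddle point at the geometry's own level? And what does each of the other levels give on those structures?

You need one convention for what comes: unless something else is named, an energy here is an electronic energy at B3LYP-D3(BJ)/def2-SVP in the gas phase, and a barrier is counted from the reactant at its lowest located minimum. For this step, the calculation arrives at a barrier in electronic energy above the reactant at its lowest located minimum at B3LYP-D3(BJ)/def2-SVP in the gas phase that comes to 52.1 kcal/mol.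

Begin with the two other levels that carry the same functional's name, one basis set after the other. The first of them brings a barrier in electronic energy above the reactant at its lowest located minimum at B3LYP/6-31G(d)//B3LYP-D3(BJ)/def2-SVP in the gas phase that comes to 51.1 kcal/mol. The second brings a barrier in electronic energy above the reactant at its lowest located minimum at B3LYP-D3(BJ)/def2-TZVP//B3LYP-D3(BJ)/def2-SVP in the gas phase that comes to 48.4 kcal/mol. Now turn to the two levels with other functional names. The calculation returns a barrier in electronic energy above the reactant at its lowest located minimum at PBE0-D3(BJ)/def2-SVP//B3LYP-D3(BJ)/def2-SVP in the gas phase that comes to 59.1 kcal/mol. The remaining level carries a barrier in electronic energy above the reactant at its lowest located minimum at ωB97X-D/6-311+G(d,p)//B3LYP-D3(BJ)/def2-SVP in the gas phase that comes to 57.1 kcal/mol.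

What about the two sides themselves, the cyclic ketone against the diene and carbon monoxide? Take the levels in the same order. You start from a reaction energy in electronic energy between the separate, relaxed molecules of the two sides at B3LYP-D3(BJ)/def2-SVP in the gas phase that comes to 32.3 kcal/mol. Next comes a reaction energy in electronic energy between the separate, relaxed molecules of the two sides at B3LYP/6-31G(d)//B3LYP-D3(BJ)/def2-SVP in the gas phase that comes to 27.8 kcal/mol. Then you meet a reaction energy in electronic energy between the separate, relaxed molecules of the two sides at B3LYP-D3(BJ)/def2-TZVP//B3LYP-D3(BJ)/def2-SVP in the gas phase that comes to 25.9 kcal/mol. The fourth entry is a reaction energy in electronic energy between the separate, relaxed molecules of the two sides at PBE0-D3(BJ)/def2-SVP//B3LYP-D3(BJ)/def2-SVP in the gas phase that comes to 42.5 kcal/mol. The fifth is a reaction energy in electronic energy between the separate, relaxed molecules of the two sides at ωB97X-D/6-311+G(d,p)//B3LYP-D3(BJ)/def2-SVP in the gas phase that comes to 31.9 kcal/mol.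

Back to the saddle point: how far does each level stand from the geometry's own? Take the same name with its two basis sets again. Set against B3LYP-D3(BJ)/def2-SVP, B3LYP/6-31G(d)//B3LYP-D3(BJ)/def2-SVP moves the barrier, counted from the reactant at its lowest located minimum, by 1.0 kcal/mol, which counts as about the same, both in electronic energy in the gas phase (this shift includes the effect of dropping the dispersion correction). Next in line, set against B3LYP-D3(BJ)/def2-SVP, B3LYP-D3(BJ)/def2-TZVP//B3LYP-D3(BJ)/def2-SVP lowers the barrier, counted from the reactant at its lowest located minimum, by 3.7 kcal/mol, both in electronic energy in the gas phase. Now the other names. Set against B3LYP-D3(BJ)/def2-SVP, PBE0-D3(BJ)/def2-SVP//B3LYP-D3(BJ)/def2-SVP raises the barrier, counted from the reactant at its lowest located minimum, by 7.1 kcal/mol, both in electronic energy in the gas phase. And for the remaining level, set against B3LYP-D3(BJ)/def2-SVP, ωB97X-D/6-311+G(d,p)//B3LYP-D3(BJ)/def2-SVP raises the barrier, counted from the reactant at its lowest located minimum, by 5.1 kcal/mol, both in electronic energy in the gas phase.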